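`C/[N:9]=[N+:8](\C)[N-:5]c1cccc(F)c1.Cl[C:2]#[CH:3]>>C[N:9]1[N:8](C)[N:5](c2cccc(F)c2)[C:2](Cl)=[CH:3]1`

`C/[N:9]=[N+:8](\C)[N-:5]c1c(F)c(F)c(F)c(F)c1F.Cl[C:2]#[CH:3]>>C[N:9]1[N:8](C)[N:5](c2c(F)c(F)c(F)c(F)c2F)[C:2](Cl)=[CH:3]1`

The two reactions drawn here belong to one class: read from left to right, each is a 1,3-dipolar cycloaddition of an azimine to an alkyne.

The single change between the two structures lies on N5: the 3-fluorophenyl member carries a 3-fluorophenyl group there, and the pentafluorophenyl member carries a pentafluorophenyl group. Everything else in the two drawings is identical. Each reaction joins two molecules. The azimine is an open chain of three nitrogen atoms, N9, N8 and N5. N9 bears a methyl group and is doubly bonded to N8; N8 bears a second methyl group and a formal positive charge; N5 bears a formal negative charge and the aryl group. The alkyne is common to both members: a carbon-carbon triple bond joins C2, which bears chlorine, to C3, which bears hydrogen. Two bonds form in both members: N9-C3 and N5-C2. N9-N8 drops to a single bond, and C3-C2 drops to a double bond. The aryl group stands directly on N5, an atom that receives a new bond. Its fluorine atoms stand on ring carbons, none of them a reacting atom: the 3-fluorophenyl ring has one fluorine, on a meta carbon, and the pentafluorophenyl ring has fluorine on all five carbons other than the one bonded to N5. Each product is a neutral five-membered ring of N9, N8, N5, C2 and C3, with methyl groups on N9 and N8, the aryl group on N5, chlorine on C2 and a double bond between C2 and C3.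

Each structure is the one optimised at B3LYP-D3(BJ)/def2-SVP, whatever the level of its energy; a gap is called only where it is larger than 1.0 kcal/mol; the zero of both barriers is the separated molecules; all barriers here are electronic energies in the gas phase. For the 3-fluorophenyl member the barrier at M06-2X/def2-TZVP is 17.0 kcal/mol, for the pentafluorophenyl member it is 19.9 kcal/mol; between the two lies a gap of 2.9 kcal/mol, the 3-fluorophenyl member being the lower. At ωB97M-V/def2-TZVP the barrier is 15.7 kcal/mol for the 3-fluorophenyl member and 19.3 kcal/mol for the pentafluorophenyl member: the two lie 3.6 kcal/mol apart, and the 3-fluorophenyl member has the lower barrier. The barriers move by -1.3 kcal/mol for the 3-fluorophenyl member and by -0.6 kcal/mol for the pentafluorophenyl member between M06-2X/def2-TZVP and ωB97M-V/def2-TZVP; the gap between the two, counted as the pentafluorophenyl member's barrier less the 3-fluorophenyl member's, changes from +2.9 kcal/mol to +3.6 kcal/mol, by 0.7 kcal/mol. For the 570 pairs counted in this class, which 377 reactions make up, a single barrier moves by a median of 1.0 kcal/mol, the gap of a pair by a median of 0.4 kcal/mol, signs left aside; eight of ten gaps stay within 0.8 kcal/mol; of the 402 pairs whose gap is called at M06-2X/def2-TZVP, the order at ωB97M-V/def2-TZVP is the same in 358, the reverse in none and too close to call in 44; this pair is one of those counted. Turning to a further pair of the class, carry the gap over from M06-2X/def2-TZVP to ωB97M-V/def2-TZVP unchanged and allow 0.8 kcal/mol, which covers eight cases of ten; the barriers themselves move at least twice as far: 1.0 kcal/mol in the median against 0.4 kcal/mol; these numbers leave aside how near either level comes to the truth. Worked on this pair: a move of 0.7 kcal/mol, within the allowance of 0.8 kcal/mol; the order of the two holds, with the 3-fluorophenyl member the lower at M06-2X/def2-TZVP as at ωB97M-V/def2-TZVP.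

How often such an estimate holds was counted on some computed cases of the class; for further cases it may hold less often.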